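Bonds to make and unmake in `[CH2:5]=[N+:3]=[N-:7].CC(=O)O[C:1]1=[CH:8]CCC1>>CC(=O)O[C@:1]12CCC[C@H:8]1[CH2:5][N:3]=[N:7]2`: C5-C8 forms, N7-C1 forms, C5-N3 drops to a single bond and C8-C1 drops to a single bond. No hydrogen moves and nothing leaves, so the product holds every atom of both reactants.

Start with diazomethane, `[CH2:5]=[N+:3]=[N-:7]`. Its chain runs C5, N3, N7: C5 is the methylene carbon, N3 the central nitrogen with the formal plus charge, N7 the terminal nitrogen with the formal minus charge. The two ends of that chain, C5 and N7, each take a new bond, and N3 takes none. The other reactant is `CC(=O)O[C:1]1=[CH:8]CCC1`, a cyclopentene with an acetoxy group on one alkene carbon. C1 is that carbon: it carries the ester oxygen and belongs to the ring. C8 is its alkene neighbour and carries one hydrogen.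

Which end goes to which carbon? The drawn product `CC(=O)O[C@:1]12CCC[C@H:8]1[CH2:5][N:3]=[N:7]2` answers that: the methylene carbon C5 is bonded to C8, and N7 is bonded to C1. So the carbon with the acetoxy group ends up bonded to nitrogen, and the carbon with the hydrogen ends up bonded to carbon. C1 now has four single bonds, to the ester oxygen, N7, C8 and a ring methylene. C8 has bonds to C1, C5, a ring methylene and its hydrogen. Both are stereocentres as drawn.

Note the new ring in the product: C1, C8, C5, N3 and N7, five atoms, fused to the old carbocycle of five atoms along C8-C1. The product carries no formal charges. At the transition state the reacting atoms form a ring of five atoms: C5-C8 and N7-C1 form in the same step.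

How high is that saddle point?

No structure was relaxed in a solvent: each number there rests on single points at the gas-phase geometries and is set against the gas phase; energies are electronic, at B3LYP-D3(BJ)/def2-SVP, the barrier counted from the complex of the two partners; 0.5 kcal/mol or less counts as about the same. The calculation gives this cycloaddition a barrier of 18.1 kcal/mol in the gas phase. The conductor-like model lowers the barrier by 0.3 kcal/mol in acetonitrile and lowers it by 0.1 kcal/mol in toluene: both count as about the same as in the gas phase. SMD lowers the barrier by 0.6 kcal/mol in acetonitrile and lowers it by 0.3 kcal/mol in toluene: the second counts as about the same as in the gas phase. For each solvent the two continuum models, the conductor-like one and SMD, give barriers within 0.5 kcal/mol of each other. By charge is meant the IAO charge. The labelled atoms are C1 and C8 of the alkene and C5, N3 and N7 of diazomethane as drawn; C5-C8 and N7-C1 form, C5-N3 and C8-C1 drop to single bonds, and N3-N7 is drawn double on both sides of the arrow. Signs aside, the labelled atoms bear 0.31 e less charge at the transition state than at the reactant end of the path. Of every 100 steps computed alike whose labelled atoms bear over 0.10 e less charge, signs aside, at the transition state, acetonitrile in the conductor-like model lowers the barrier in 31, leaves it about the same in 36 and raises it in 33: this step is one of the 36 with about the same barrier; in SMD acetonitrile lowers this step's barrier.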